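How high is the climb when the radical carbon of a three-membered ring adds to methyl acrylate? The reaction as drawn is `c1nc2ccc(cc2c(Nc2cc(Br)ccc2)n1)NC([C@@H]1O[CH:8]1)=O.O(C)C(=O)[CH:3]=[CH2:7]>>n1cnc(c2c1ccc(NC(=O)[C@@H]1O[C@@H:8]1[CH2:7][CH:3]C(OC)=O)c2)Nc1cccc(Br)c1`. In kind, the step is an addition of a carbon radical to an alkene that bears an acceptor group.

Start with the substrate. Its three-membered ring holds C8, an oxygen and a second carbon, and that second carbon bears the amide group. C8 carries one hydrogen and the unpaired electron. In the methyl acrylate, C3 bears the ester group, and C7 is the methylene end of the double bond. Between the two sides of the equation, the C8-C7 bond forms and C7-C3 drops to a single bond. In the product, the unpaired electron sits on C3, right next to the ester group.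

Two questions about geometry come up. How far apart are C8 and C7 at the saddle point? And how does the C7-C3 bond there compare with the same bond on either side? The transition state shows C8-C7 of length 2.32 Å at the transition state and a C7-C3 distance of 1.35 Å at the saddle point. Beside that stand a C7-C3 distance of 1.32 Å in the path's first minimum and a C7-C3 distance of 1.48 Å at the end of the path. For the new bond there is a C8-C7 distance of 1.52 Å at the path's product end.

What does it cost to reach that geometry? For the energies, the zero is the complex of both partners, in gas-phase free energy (low modes treated after Grimme, at 298 K and 1 atm). Both geometries and energies were produced by OrbMol v2, which is a neural network potential. The climb comes out as a barrier of 6.2 kcal/mol. And where does the step finish? For the whole step the computation shows a -29.7 kcal/mol reaction energy, from the first minimum to the last. One arrangement and conformer of the partners was followed, and a lower one is not ruled out. The potential stands in for ωB97M-V in def2-TZVPD. The drawing leaves out a hydrogen bond from a hydrogen on nitrogen of the substrate to a carbonyl oxygen of the methyl acrylate, present at the start.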